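`Cc1cccc[c:7]1[O:4]/[C:9](C)=[N:1]/C>>Cc1cccc[c:7]1[N:1](C)[C:9](C)=[O:4]`

`CCC(=O)c1cccc[c:7]1[O:4]/[C:9](C)=[N:1]/C>>CCC(=O)c1cccc[c:7]1[N:1](C)[C:9](C)=[O:4]`

Each of the two reactions drawn here, read from left to right, is a Chapman rearrangement.

The single change between the two structures is one ring substituent: the methyl member carries a methyl group at the position where the propanoyl member carries a propanoyl group, a ketone carbonyl bonded to the ring through its carbon and bearing an ethyl chain. The rest of the drawing is identical. Each reactant is an aryl imidate: a benzene ring bears O4 on C7, O4 is bonded to C9, and C9 carries a methyl group and a double bond to N1, which bears a methyl group of its own. In each reaction C7-N1 forms and C7-O4 breaks. In the same step O4-C9 rises to a double bond and C9-N1 drops to a single bond. The changed group stands on the ring carbon next to C7: it is attached to no atom that forms or breaks a bond, but to a direct neighbour of one. The ketone carbonyl of the propanoyl member is drawn unchanged on both sides of its reaction. The products are tertiary amides, in which N1 bears the aryl ring, its methyl group and C9, and C9 bears its methyl group and a double bond to O4. In each product the varied group remains on the ring carbon next to C7.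

The kind of energy and the medium stay the same throughout: electronic energy, in the gas phase; both members' barriers are counted from the reactant at its lowest located minimum; no lower barrier is named where the two lie within 1.0 kcal/mol; each structure is the one optimised at B3LYP-D3(BJ)/def2-SVP, whatever the level of its energy.

At B3LYP-D3(BJ)/def2-SVP the calculation gives 41.5 kcal/mol for the methyl member and 33.7 kcal/mol for the propanoyl member: the two lie 7.8 kcal/mol apart, and the propanoyl member has the lower barrier.

The methyl member's barrier stands at 42.5 kcal/mol and the propanoyl member's at 34.4 kcal/mol at ωB97M-V/def2-TZVP, a gap of 8.1 kcal/mol with the propanoyl member as the lower.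

The barriers move by +1.0 kcal/mol for the methyl member and by +0.7 kcal/mol for the propanoyl member between B3LYP-D3(BJ)/def2-SVP and ωB97M-V/def2-TZVP; with its sign, as the propanoyl member's barrier less the methyl member's, the gap reads -7.8 kcal/mol and then -8.1 kcal/mol: a move of 0.3 kcal/mol.

Over 178 counted pairs, made of 132 reactions of this class, the same change of level moves a barrier by 0.5 kcal/mol in the median and a pair's gap by 0.5 kcal/mol, sizes without sign; eight of ten gaps move by 1.0 kcal/mol or less; among the 99 pairs with a called gap at B3LYP-D3(BJ)/def2-SVP the order is the same at ωB97M-V/def2-TZVP for 79, the other way round for none and too close to call for 20; the count takes in this pair too.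

If a further pair of this class is in question, the gap at B3LYP-D3(BJ)/def2-SVP carries over to ωB97M-V/def2-TZVP as it is, within 1.0 kcal/mol in eight cases of ten; a barrier by itself moves by 0.5 kcal/mol in the median, no further than a gap (0.5 kcal/mol); what is counted is what the change of level does to a pair's gap, not the error of either level.

This pair's own move of the gap, 0.3 kcal/mol, lies within the 1.0 kcal/mol that covers eight cases of ten; and the order stands: the lower barrier is the propanoyl member's at B3LYP-D3(BJ)/def2-SVP and at ωB97M-V/def2-TZVP.

How often such an estimate holds was counted on some computed cases of the class; for further cases it may hold less often.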